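How far apart do the two barriers quoted for this step lie, and what margin should I keep on a further step of its class?

Let us start from the drawing: `CC(=O)[N-:9][N+:4](C)=[CH2:7].C[C:5]#[C:6]CC#N>>CC(=O)[N:9]1[N:4](C)[CH2:7][C:5](C)=[C:6]1CC#N`. In `[CH2:7]=[N+:4](C)[N-:9]C(C)=O` an acetyl group sits on N9, which carries the formal negative charge. Bonded to N9 is N4, which carries the formal positive charge, a methyl group and a double bond to the methylene end C7. In `C[C:5]#[C:6]CC#N` the triple bond C5-C6 has a methyl group on C5 and a cyanomethyl group on C6.

As drawn, from left to right, this step is a 1,3-dipolar cycloaddition of an azomethine imine to an alkyne.

Two bonds form. C7-C5 forms between the methylene end and the alkyne carbon that bears the methyl group. N9-C6 forms between the nitrogen with the acetyl group and the alkyne carbon that bears the cyanomethyl group. In the same step C7-N4 drops to a single bond and C5-C6 drops to a double bond. New in `CC(=O)[N:9]1[C:6](CC#N)=[C:5](C)[CH2:7][N:4]1C` is a five-membered ring of N9, N4, C7, C5 and C6: C7 is a ring methylene, C5 bears the methyl group and C6 the cyanomethyl group on the ring's double bond, and N9 and N4, each with its acetyl or methyl group, carry no formal charge.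

Both barriers start from the separated molecules; B3LYP-D3(BJ)/def2-SVP is the level of geometries, harmonic frequencies and energies alike; the gases are ideal, 1 atm each, 298.15 K; in this class two molecules meet at the saddle point. A free energy of activation holds more than the electronic barrier: the changes in zero-point energy and thermal enthalpy, and the entropy change times minus the temperature. For this step the calculation gives 7.2 kcal/mol in electronic energy and 22.2 kcal/mol in free energy: its correction is +15.0 kcal/mol. Two molecules become one unit at the saddle point, so free motion turns into vibration: the entropy term alone comes to +14.2 kcal/mol. 392 of this class's steps give a median correction of +13.9 kcal/mol; their middle four fifths span +12.7 kcal/mol to +15.4 kcal/mol; the step told here lies inside that range. A margin of 1.5 kcal/mol around the electronic barrier plus 13.9 kcal/mol took in at least four in five of these steps: keep it for a further step. 7.2 kcal/mol plus 13.9 kcal/mol makes 21.1 kcal/mol; computed: 22.2 kcal/mol; the gap, 1.1 kcal/mol, lies inside the margin.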